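`CC(=O)/[C:9](C)=[S+:1]/[O-:3].FC(F)(F)OC[C:2]#[CH:4]`

The question: when one sulfur-oxygen partner adds to four alkynes that differ in one group, how high is the barrier in each member, and which other quantity changes from member to member along with it?

The ring in which the bonds change has five atoms, C9, S1, O3, C4 and C2, and the trifluoromethoxy member draws it as `CC(=O)/[C:9](C)=[S+:1]/[O-:3].FC(F)(F)OC[C:2]#[CH:4]>>CC(=O)[C@@:9]1(C)[S:1][O:3][CH:4]=[C:2]1COC(F)(F)F`. Two bonds form, C9-C2 and O3-C4, and these close the ring. C9-S1 drops to a single bond. The triple bond C2-C4 is drawn as a double bond in the product, `CC(=O)[C@@:9]1(C)[S:1][O:3][CH:4]=[C:2]1COC(F)(F)F`. On the left of the arrow S1 carries a positive formal charge and O3 a negative one; on the right both are drawn neutral. Neither partner loses an atom: the product holds every atom of both.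

The partner that stays the same in all four members is `CC(=O)/[C:9](C)=[S+:1]/[O-:3]`. Its C9 carries a methyl group and an acetyl group, and its S1 carries O3. In the product C9 has four single bonds, to the methyl group, the acetyl group, S1 and C2. The reacting atoms form a ring of five atoms at the transition state in all four members, and the same atoms take up the same new bonds.

What differs is the alkyne: `FC(F)(F)OC[C:2]#[CH:4]` in the trifluoromethoxy member, `c1coc(C[C:2]#[CH:4])n1` in the oxazol-2-yl member, `FC[C:2]#[CH:4]` in the fluoro member and `FC(F)(F)C[C:2]#[CH:4]` in the trifluoromethyl member. In each of them C4 carries the hydrogen and C2 carries a methylene group, and the varied group stands on that methylene carbon. The reacting atoms themselves therefore bear no change of group. The first atom of the varied group lies two bonds from C2 and three bonds from C4, and in the product it stays outside the ring.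

The members fall into groups by the atom joined to the methylene carbon. That atom is oxygen in the trifluoromethoxy member, fluorine in the fluoro member, and carbon in the oxazol-2-yl and trifluoromethyl members. The oxazol-2-yl group is a ring of five atoms, joined through the ring carbon between its oxygen and its nitrogen. The trifluoromethoxy and trifluoromethyl groups each hold three fluorine atoms on one carbon, and the oxazol-2-yl member holds no fluorine.

How high is the climb in each member? For the energies, unless the sentence names something else, read every energy as electronic energy at ωB97M-V/def2-TZVP on geometries from B3LYP-D3(BJ)/def2-SVP in the gas phase and every barrier as measured from the separated molecules. Taking the neighbours pair by pair, the barrier in electronic energy above the separated molecules at ωB97M-V/def2-TZVP//B3LYP-D3(BJ)/def2-SVP in the gas phase for the trifluoromethoxy member, 23.3 kcal/mol, and that for the oxazol-2-yl member, 23.3 kcal/mol, are about the same. In the second pair, the barrier in electronic energy above the separated molecules at ωB97M-V/def2-TZVP//B3LYP-D3(BJ)/def2-SVP in the gas phase for the fluoro member, 23.5 kcal/mol, and that for the trifluoromethyl member, 24.4 kcal/mol, are about the same. The four barriers span a range of 1.1 kcal/mol between the lowest and the highest value of the barrier in electronic energy above the separated molecules at ωB97M-V/def2-TZVP//B3LYP-D3(BJ)/def2-SVP in the gas phase in the series. The geometry calculation itself gives a range of 1.6 kcal/mol between the lowest and the highest value of the barrier in electronic energy above the separated molecules at B3LYP-D3(BJ)/def2-SVP in the gas phase in the series.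

Does the reaction energy change from member to member along with the barrier? In rising order of the reaction energy in electronic energy between the separate, relaxed molecules of the two sides at ωB97M-V/def2-TZVP//B3LYP-D3(BJ)/def2-SVP in the gas phase: the trifluoromethoxy member, -51.6 kcal/mol, and the oxazol-2-yl member, -51.5 kcal/mol, and the fluoro member, -50.7 kcal/mol, about the same; the trifluoromethyl member, -49.2 kcal/mol.

The next quantity is the progress of the two new bonds at the transition state, and it needs a convention: the bond orders are of Wiberg's kind, in the IAO basis and the charges are IAO charges, at B3LYP-D3(BJ)/def2-SVP. How far have the new bonds come? The two forming bonds have made 31% of their change in bond order on average at the transition state of the trifluoromethoxy member, and the two forming bonds have made 32% of their change in bond order on average at the transition state of the oxazol-2-yl member. For the other pair, the two forming bonds have made 31% of their change in bond order on average at the transition state of the fluoro member, and the two forming bonds have made 31% of their change in bond order on average at the transition state of the trifluoromethyl member. On the position along the path, the transition state is early in all four members.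

How evenly do the two new bonds share that progress? Taking the trifluoromethoxy member, O3-C4 and C9-C2 are about equally far along at the transition state of the trifluoromethoxy member. The same question put to the fluoro member has this answer: at the transition state of the fluoro member, O3-C4 and C9-C2 are about equally far along. As one number for each member, the calculation has a synchronicity of 0.95 at the transition state of the trifluoromethoxy member and a synchronicity of 0.96 at the transition state of the oxazol-2-yl member. Beside these stand a synchronicity of 0.96 at the transition state of the fluoro member and a synchronicity of 0.96 at the transition state of the trifluoromethyl member.

The last quantity is the charge on the two alkyne carbons, the atoms nearest to the varied group among those that react. What charge does C2 carry, the atom closest to that group? The optimised structures have C2 with a charge of -0.09 e at the transition state of the trifluoromethoxy member and C2 with a charge of -0.06 e at the transition state of the oxazol-2-yl member. Next to them come C2 with a charge of -0.09 e at the transition state of the fluoro member and C2 with a charge of -0.08 e at the transition state of the trifluoromethyl member. And what charge does C4 carry, the atom with the hydrogen? Here the calculation has C4 with a charge of -0.10 e at the transition state of the trifluoromethoxy member and C4 with a charge of -0.11 e at the transition state of the oxazol-2-yl member. Beside them stand C4 with a charge of -0.11 e at the transition state of the fluoro member and C4 with a charge of -0.10 e at the transition state of the trifluoromethyl member.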